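Look at which groups sit on the reacting atoms in this reaction: `C[c:6]1[n:9][n:1][cH:5][n:2][n:11]1.c1csc([C:3]#[CH:4])c1>>C[C@:6]12[N:9]=[N:1][C@H:5]([N:2]=[N:11]1)[CH:4]=[C:3]2c1cccs1`. What do you see? The first partner is a six-membered ring of four nitrogens and two carbons. In that ring, C6 carries a methyl group and stands between N9 and N11, while C5 carries a hydrogen and stands between N1 and N2. On the second partner, C3 bears the thiophene ring and C4 bears a hydrogen. Two bonds form, C6-C3 and C5-C4, and the triple bond C3-C4 appears as a double bond in the bicyclic product.

As drawn, from left to right, this step is a Diels-Alder reaction of an azine with an alkyne.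

What might you predict from the structures alone? The forecaster reasoned that four ring nitrogens would pull density out of C5 and C6. It expected the thiophene ring to help somewhat as a donor. It thought a terminal alkyne would still be a poor partner. The forecaster judged that the new carbon-carbon sigma bonds would outweigh the pi bonds lost, so the step should release energy. It expected the bicyclic product to limit that gain.

How high is the climb? Unless something else is named, barriers are counted from the separated molecules and given in electronic energy, in the gas phase, at ωB97M-V/def2-TZVP//B3LYP-D3(BJ)/def2-SVP. The calculation gives a barrier of 19.0 kcal/mol at ωB97M-V/def2-TZVP//B3LYP-D3(BJ)/def2-SVP in the gas phase, in electronic energy, above the separated molecules. On this climb, the blind forecast of 22.0 kcal/mol for the barrier in electronic energy above the separated molecules at ωB97M-V/def2-TZVP//B3LYP-D3(BJ)/def2-SVP in the gas phase was 3.0 kcal/mol too high.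

Now walk through the kinds of energy. With zero-point energy included, you get a barrier of 19.9 kcal/mol at ωB97M-V/def2-TZVP//B3LYP-D3(BJ)/def2-SVP in the gas phase, in electronic energy with zero-point energy, above the separated molecules. Enthalpy gives a barrier of 19.4 kcal/mol at ωB97M-V/def2-TZVP//B3LYP-D3(BJ)/def2-SVP in the gas phase, in enthalpy, above the separated molecules.

What is a free energy of activation? It is the height of the transition state over the starting point in the quantity that governs the rate, at a stated temperature and standard state. The harmonic treatment gives a barrier of 33.6 kcal/mol at ωB97M-V/def2-TZVP//B3LYP-D3(BJ)/def2-SVP in the gas phase, in free energy (harmonic, 1 atm), above the separated molecules. Treating the low modes after Grimme, you reach a barrier of 34.1 kcal/mol at ωB97M-V/def2-TZVP//B3LYP-D3(BJ)/def2-SVP in the gas phase, in free energy (low modes after Grimme, 1 atm), above the separated molecules. And the standard state? The harmonic figure becomes a barrier of 31.8 kcal/mol at ωB97M-V/def2-TZVP//B3LYP-D3(BJ)/def2-SVP in the gas phase, in free energy (harmonic, 1 M), above the separated molecules. The Grimme figure becomes a barrier of 32.2 kcal/mol at ωB97M-V/def2-TZVP//B3LYP-D3(BJ)/def2-SVP in the gas phase, in free energy (low modes after Grimme, 1 M), above the separated molecules.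

Where does the count begin? Every barrier so far stands on one zero. The other zero is the minimum at the reactant end of the path, and there the calculation has a barrier of 24.8 kcal/mol at ωB97M-V/def2-TZVP//B3LYP-D3(BJ)/def2-SVP in the gas phase, in electronic energy, above the complex of the two partners. Its free-energy partner is a barrier of 27.8 kcal/mol at ωB97M-V/def2-TZVP//B3LYP-D3(BJ)/def2-SVP in the gas phase, in free energy (harmonic, 1 atm), above the complex of the two partners.

Where does the step lead? The path has a reaction energy of -32.4 kcal/mol at ωB97M-V/def2-TZVP//B3LYP-D3(BJ)/def2-SVP in the gas phase, in electronic energy, between the minima at the two ends of the path. The geometry method gives a reaction energy of -30.0 kcal/mol at B3LYP-D3(BJ)/def2-SVP in the gas phase, in electronic energy, between the minima at the two ends of the path. The step has a reaction energy of -38.4 kcal/mol at ωB97M-V/def2-TZVP//B3LYP-D3(BJ)/def2-SVP in the gas phase, in electronic energy, between the separate, relaxed molecules of the two sides. The blind forecast of -18.0 kcal/mol for the reaction energy in electronic energy between the separate, relaxed molecules of the two sides at ωB97M-V/def2-TZVP//B3LYP-D3(BJ)/def2-SVP in the gas phase was 20.4 kcal/mol too high.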